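Bonds to make and break in `[BH3-:6][NH3+:1].c1coc([CH:5]=[O:3])n1>>[BH2:6][NH2:1].c1coc([CH2:5][OH:3])n1`: H1-O3 and H6-C5 form, H1-N1 and B6-H6 break. As drawn, from left to right, this step is a transfer of two hydrogens from an amine borane to a carbonyl group.

Now the partners, one at a time. The hydrogen source `[BH3-:6][NH3+:1]` is ammonia borane: boron B6 and nitrogen N1 are joined by a single bond, each of the two carries three hydrogens, B6 has a formal minus charge and N1 a formal plus charge. Two of those six hydrogens react: H1 on N1 and H6 on B6. The other four stay bonded where they are drawn, two on boron and two on nitrogen, and no carbon group sits on either atom.

The other partner, `[O:3]=[CH:5]c1ncco1`, is an aldehyde on an oxazole ring. C5 is the carbonyl carbon: it has a double bond to O3, one hydrogen of its own and a bond to a ring carbon. The ring is five-membered, with one oxygen, one nitrogen and three carbons. The ring carbon that bears C5 stands between the ring oxygen and the ring nitrogen, and the remaining two ring carbons each carry a hydrogen. O3 bears nothing else.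

The account of the step, then. H6 leaves boron and ends on the carbon end of the carbonyl group, C5. H1 leaves nitrogen and ends on the oxygen end, O3. C5-O3 drops to a single bond. All four bonds in the list above change in the same step as drawn, and nothing in the ring is touched.

On the product side stand `[BH2:6][NH2:1]` and `[OH:3][CH2:5]c1ncco1`. The first is aminoborane: B6 and N1 each keep two hydrogens, and the two formal charges of the starting material are gone. The second is the alcohol: C5 now carries the former H6, its original hydrogen, O3 and the ring carbon, and O3 carries the former H1, which gives a hydroxymethyl group on the same oxazole ring.

Counted from the complex of the two partners, the energies are electronic, at B3LYP-D3(BJ)/def2-SVP in the gas phase; how far a bond has come is measured by the share made of its change in Wiberg bond order from end to end of the path. 12.1 kcal/mol up to the saddle point, -20.7 kcal/mol from end to end of the path. At the saddle point H1-O3 measures 1.35 Å (bond order 0.30), H6-C5 measures 1.39 Å (bond order 0.43), H1-N1 measures 1.16 Å (bond order 0.58) and B6-H6 measures 1.39 Å (bond order 0.48). 42%: so far, on the mean, the four forming and breaking bonds have come at the saddle point; over 97 steps of the class, computed alike, the median is 38%, and the middle eight tenths run from 35% to 41%: this step lies at the upper edge of that span, within a point of its end. Cut in two at their median reaction energy, -15.3 kcal/mol, these steps stand so: the more downhill half has its saddle points at a median of 38%, the other half at 39%: within a point of each other: in this class the two halves do not part; this step is of the more downhill half. Over 87 classes computed alike the classes' saddle points lie at a median of 27% in the most downhill third of the classes, by their median reaction energies (-107.9 kcal/mol to -31.5 kcal/mol), of 39% in the middle third and of 51% in the third at the uphill end (-9.5 kcal/mol to +39.7 kcal/mol); this step's class, at -15.3 kcal/mol, stands in the middle third; for related steps textbooks know this direction, the more downhill the earlier the saddle point, as the Hammond postulate. Within 3 points of the median of this step's class: there lie eight of ten or more of its steps, and so much a next step of the class has to allow for.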